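How high is the barrier when this amide turns over? The case is `c1c(-c2n3c(c(cn3)C(=O)c3sccc3)ncc2)c[c:1]([c:5](c1)OC)[NH:8][C:3]([CH2:2][CH:6](C)C)=[O:4]`. The step is a turn around the bond from carbon to nitrogen in an N-aryl amide. The moving part is C3-N8, which joins the carbonyl carbon C3 to the nitrogen N8. N8 also carries H8 and the ring carbon C1, C5 beside it holds a methoxy group, and the acyl chain runs from C3 through C2 to C6. C1 and H8 trade places: C1 is on the side of O4 in the first minimum, H8 in the second minimum. A neural network potential named OrbMol v2 yielded coordinates and energies.

The forecaster, given the kind of step, the drawing and a short note on the start but no number, read the start as an especially well stabilised anilide, with the ring lying in the amide plane, H8 leaning toward the methoxy oxygen on C5 and the other ortho ring hydrogen touching O4. Turning about C3-N8 broke the overlap between the nitrogen lone pair and the carbonyl, the forecaster reasoned, and the aryl ring, already drawing on that lone pair, had weakened the amide resonance and lowered the barrier somewhat. Against that, it counted the planar contacts lost on the way up, which raised the barrier. The chain at C2, unbranched next to the carbonyl, seemed to add little steric strain, and the distant heteroaryl substituents seemed hardly to matter, apart from making the ring slightly electron-poor. In the end form it had the ring on the side of C2 and twisted out of the amide plane, at a cost in conjugation and in the contact between H8 and the methoxy oxygen, with the ring hydrogen contact to O4 gone. At the saddle it pictured a pyramidal nitrogen and a C3-N8 bond stretched by the loss of its partial double bond character.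

Gas-phase electronic energy is meant, measured from the first minimum. The calculation places a saddle point 15.2 kcal/mol above the start. The barrier rests on a single starting conformer. The guess for the barrier, 17.0 kcal/mol, ended up 1.8 kcal/mol too high. The end lies 4.0 kcal/mol above the start, which leaves 11.2 kcal/mol for the reverse step. For end minus start the guess was 3.5 kcal/mol, 0.5 kcal/mol too low. OrbMol v2 was fitted to ωB97M-V with def2-TZVPD.

In the first minimum C3-N8 is 1.37 Å, at the transition state 1.46 Å, in the second minimum 1.38 Å. The guess for the axis at the saddle point, 1.44 Å, was 0.02 Å too short. C3-O4 moves from 1.22 Å through 1.20 Å at the saddle to 1.22 Å. The sum of the three bond angles at N8 moves from 360° through about 340° in the transition state to 358°. The dihedral angle O4-C3-N8-H8 goes from about -175° in the first minimum to 71° at the saddle and to about 10° in the second minimum. In the first minimum the torsion O4-C3-N8-C1 is about 0°, at the transition state -57°, in the second minimum about 175°. At the saddle point both groups on N8 lean toward O4, one on each face of the carbonyl plane. C1-N8 turns as well on the way. The tilt about C1-N8, counted from flat, is about 10° in the first minimum, about 40° in the transition structure and about 50° in the second minimum. C3-C2 turns as well on the way. At the transition state the torsion N8-C3-C2-C6 comes to -173°; it is about 105° in the first minimum and about -120° in the second minimum. Only one of the two paths over the top was computed.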